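`C=C/[CH:8]=[N+:2](/C)[CH2-:7].CS[C:1]#[C:6]C`

Ring to keep in view: five atoms, C8, N2, C7, C6 and C1. Three of them, C8, N2 and C7, come from one molecule, and the other two, C1 and C6, come from its partner. The reaction as drawn: `C=C/[CH:8]=[N+:2](/C)[CH2-:7].CS[C:1]#[C:6]C>>C=C[C@@H:8]1[N:2](C)[CH2:7][C:6](C)=[C:1]1SC`

As drawn, from left to right, this step is a 1,3-dipolar cycloaddition of an azomethine ylide to an alkyne.

Going through the left side atom by atom. In the first molecule, C8 carries a hydrogen and a vinyl group and is double-bonded to N2. N2 carries a methyl group and the formal plus charge. C7 is a methylene end with the formal minus charge, joined to N2 by a single bond. In the partner, C1 and C6 share a triple bond. C1 carries a methylthio group, and C6 carries a methyl group.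

Now the right side. Two bonds form: C8-C1 and C7-C6. These two close the ring, with N2 linking C8 and C7 on the opposite side from C1 and C6. C8-N2 drops to a single bond. C1-C6 is triple on the left and double on the right, and that double bond stays inside the ring. N2 now has three single bonds and the drawn charges are gone. C8 ends up with four different groups: hydrogen, vinyl, N2 and C1. The vinyl group, the sulfur and both methyl groups all stay outside the ring, and the double bond of the vinyl group is drawn alike on both sides.

Conventions for these notes: the level is B3LYP-D3(BJ)/def2-SVP in the gas phase and the energies are given in electronic energy, unless something else is named; a barrier is counted from the complex of the two partners. By bond order is meant the Wiberg bond order in the IAO basis, by charge the IAO charge.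

Look at the two pairs of atoms that have to join, C8 with C1 and C7 with C6: at 1% of the stretch of the path in which the bonds change the electronic energy at B3LYP-D3(BJ)/def2-SVP in the gas phase is 3.1 kcal/mol above the complex of the two partners, with C8-C1 at 2.87 Å (bond order 0.05), C7-C6 at 2.72 Å (0.08).

Where does the transition state lie? The transition state comes at 23% of the stretch of the path in which the bonds change.

How high is it? The calculation gives a barrier of 5.1 kcal/mol above the complex of the two partners, in electronic energy at B3LYP-D3(BJ)/def2-SVP in the gas phase, and alongside it a barrier of 6.1 kcal/mol above the complex of the two partners, in electronic energy at ωB97M-V/def2-TZVP//B3LYP-D3(BJ)/def2-SVP in the gas phase.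

Is that saddle point early or late? Early or late is judged here by the bond orders: on average the two forming bonds have come 19% of their way at the transition state (early under 40%, late over 60%), which makes it early; the place on the way, in per cent of the stretch, is a second measure. The path runs in one stage.

Back to C8-C1 and C7-C6 once more: at 97% of the stretch of the path in which the bonds change the electronic energy at B3LYP-D3(BJ)/def2-SVP in the gas phase is 49.7 kcal/mol below the complex of the two partners, with C8-C1 at 1.63 Å (bond order 0.91), C7-C6 at 1.54 Å (0.97). The point at 97% of that stretch is not the path's end: its energy stands 20.9 kcal/mol above the minimum at the product end of the path. The step has a -70.6 kcal/mol reaction energy between the minima at the two ends of the path, in electronic energy at B3LYP-D3(BJ)/def2-SVP in the gas phase.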